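Groups at the reacting atoms come straight off the drawing: `[H]/[N:4]=[CH:2]/C(=C)[C:1](C)([NH2:8])[CH3:9]>>[H]/[N:8]=[C:1](\C)C(=C)[CH:2]([NH2:4])[CH3:9]`. By its class are meant the steps of two public data sets, computed anew, that share its pattern of bonds formed, broken and changed in order between the same elements. The reactant is an open chain with an imine at one end and a quaternary carbon at the other. C2 is the imine carbon: it bears one hydrogen, a double bond to N4 and a single bond to an unlabelled central carbon, and N4 carries one hydrogen of its own. That central carbon holds a terminal methylene by a double bond and links C2 to C1, which leaves C1 and C2 separated by one carbon, with no bond between them. C1 is the quaternary carbon: besides the central carbon it bears an unlabelled methyl group, the methyl group C9 and the amino nitrogen N8. N8 has two hydrogens, and H8 is one of them. The molecule has no ring and no formal charge.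

Reading across to the product, the methyl carbon C9 changes its carbon and H8 changes its nitrogen. C9-C1 breaks and C2-C9 forms. N8-H8 breaks and N4-H8 forms. C1-N8 rises to a double bond, and C2-N4 drops to a single bond. That is two bonds formed and two broken, all in the same step. At the saddle point the reacting atoms form a ring of six atoms, running C2, C9, C1, N8, H8, N4 and back to C2. The central carbon keeps its methylene, and the unlabelled methyl group stays on C1. What is new in the product: C1 is now an imine carbon bearing a methyl group, and C2 is a saturated carbon bearing one hydrogen, the methyl group C9 and an amino group.

On geometries from B3LYP-D3(BJ)/def2-SVP throughout: electronic energies in the gas phase, with barriers from the minimum at the reactant end of the path. This step's barrier reads 66.5 kcal/mol at B3LYP/def2-SVP and 65.6 kcal/mol at B3LYP-D3(BJ)/def2-SVP, a move by -0.9 kcal/mol. Among the 42 steps of its class computed alike the median move is -0.8 kcal/mol; between -2.1 kcal/mol and +0.1 kcal/mol lie eight of ten: this step lies inside that span. For a next step of this class computed alike: add the class's median to the barrier at B3LYP/def2-SVP and allow for 1.3 kcal/mol: in eight of ten or more of these steps the sum lay that near the barrier at B3LYP-D3(BJ)/def2-SVP. This step's own sum, 65.7 kcal/mol, misses its barrier at B3LYP-D3(BJ)/def2-SVP by 0.1 kcal/mol: within the allowance; with nothing added the two barriers lie 0.9 kcal/mol apart; this step is itself among the 42 steps counted. On the same geometries the more reliable ωB97M-V/def2-TZVP gives this step a barrier of 76.0 kcal/mol.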